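First look at the drawing: `O=[N+]([O-])c1cccc([C:4]#[CH:7])c1.C[S:3][OH:8]>>C[S@:3](/[CH:7]=[CH:4]/c1cccc([N+](=O)[O-])c1)=[O:8]`. The forecaster thought at once of a single concerted movement across the triple bond. The step drawn here, read from left to right, is a syn addition of a sulfenic acid to an alkyne over five centres, giving the vinyl sulfoxide. Partner A is `[CH:7]#[C:4]c1cccc([N+](=O)[O-])c1`, which bears C4 and C7, and partner B is `C[S:3][OH:8]`, which bears H8, S3 and O8. In the drawing, C7 is the end carbon of the triple bond and C4 carries the ring, with the nitro group meta to the alkyne. S3 carries the methyl group and is bonded to O8, which carries H8. C7-S3 and C4-H8 form, and O8-H8 breaks.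

The forecaster reasoned that sulfur should be the nucleophilic end and should lead at the terminal carbon C7. It reasoned that negative character would then gather on C4 beside the ring. The forecaster expected the hydrogen to trail, since the strong O8-H8 bond should weaken only as C7-S3 formed. It pictured C7-S3 as still stretched well beyond a normal single bond at the saddle point. It also expected O8-H8 to be only somewhat stretched, with H8 still nearer to O8 than to C4. The forecaster reasoned that good orbital overlap should make the addition fairly easy, and it guessed a figure for the climb from the complex. The forecaster concluded that the transition state would be central, with the new sulfur bond well along and the hydrogen only starting to move.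

Begin with sulfur and carbon. The product has C7-S3 measuring 1.81 Å at the product end of the path, and the optimised saddle point has C7-S3 measuring 2.31 Å at the transition state. The forecast of 2.35 Å for C7-S3 is 0.04 Å longer than the calculated value and counts as a hit. Now the oxygen side. The path opens with O8-H8 measuring 0.97 Å at the reactant end of the path, and the saddle point has O8-H8 measuring 1.12 Å at the transition state. The forecast of 1.15 Å for O8-H8 is 0.03 Å longer than the calculated value and counts as a hit. The hydrogen's new partner comes next, with C4-H8 measuring 1.10 Å at the product end of the path in the product and C4-H8 measuring 1.51 Å at the transition state at the saddle point.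

Lengths alone leave open how far each bond has come. The charges are IAO charges and the bond orders are of Wiberg's kind, in the IAO basis, at B3LYP-D3(BJ)/def2-SVP. The computed structure has a C7-S3 bond order of 0.43 at the transition state, an O8-H8 bond order of 0.57 and a C4-H8 bond order of 0.31. Set against the two ends of the path, C7-S3 stands at 49% of its change in bond order. On the hydrogen's two bonds, O8-H8 stands at 33% of its change in bond order, and C4-H8 stands at 32% of its change in bond order. On average the three forming and breaking bonds stand at 38% of their change in bond order. The blind forecast that the transition state would be central does not hold: the saddle point is early. The path has a single stage, and along the path O8-H8 and C4-H8 change together.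

What about the electrons? Among the frontier orbitals, the gap from the HOMO of partner B to the LUMO of partner A at B3LYP-D3(BJ)/def2-SVP, 3.4 eV, is smaller than the gap from the HOMO of partner A to the LUMO of partner B at B3LYP-D3(BJ)/def2-SVP, 7.1 eV. Turning to charge, partner B has given up 0.23 e of charge at the transition state. On sulfur, the path opens with a charge of 0.33 e on S3 at the reactant end of the path and the saddle point has a charge of 0.66 e on S3 at the transition state.

Now the climb. The level is ωB97M-V/def2-TZVP//B3LYP-D3(BJ)/def2-SVP in the gas phase and the energies are given in electronic energy, unless something else is named; a barrier is counted from the complex of the two partners. Over the whole step the calculation gives a -25.8 kcal/mol reaction energy in electronic energy between the minima at the two ends of the path at ωB97M-V/def2-TZVP//B3LYP-D3(BJ)/def2-SVP in the gas phase. Splitting the saddle point into its two bent partners, the electronic distortion energy of partner A at B3LYP-D3(BJ)/def2-SVP in the gas phase, 19.6 kcal/mol, is larger than that of partner B, 14.4 kcal/mol. Across the functionals, the barrier in electronic energy above the complex of the two partners in the gas phase, always with the saddle point and the minima on both sides as optimised at B3LYP-D3(BJ)/def2-SVP, comes to 18.3 kcal/mol at B3LYP-D3(BJ)/def2-SVP, 23.1 kcal/mol at M06-2X/6-311+G(d,p), 12.3 kcal/mol at PBE0-D3(BJ)/def2-TZVP, 23.0 kcal/mol at ωB97X-D/6-311+G(d,p) and 19.6 kcal/mol at ωB97M-V/def2-TZVP. The blind forecast of 19.0 kcal/mol for the barrier in electronic energy above the complex of the two partners at ωB97M-V/def2-TZVP//B3LYP-D3(BJ)/def2-SVP in the gas phase lies 0.6 kcal/mol under the calculated value and counts as a hit.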